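`C[CH:6]([CH:3]=[O:7])[CH:4](C)[NH2:1]`

At the saddle point the reacting atoms form a ring of six: N1, H1, O7, C3, C6 and C4. The reactant `C[CH:6]([CH:3]=[O:7])[CH:4](C)[NH2:1]` carries an amino group on C4 and an aldehyde group on C6, and these two carbons are joined directly. Reading round the ring, one new bond appears and two are given up. O7-H1 forms, N1-H1 breaks, and C4-C6 breaks. The remaining three ring bonds change in order only. C4-N1 rises to a double bond, C3-C6 rises to a double bond, and C3-O7 drops to a single bond. The molecule thereby comes apart into two fragments, the imine `[H]/N=C\C` and the enol `C/C=C\O`.

The geometries of the saddle point and of the minima on either side of it were optimised at B3LYP-D3(BJ)/def2-SVP, and every other level discussed below is applied to those same structures. Two questions are open for this case. How high is the barrier at the level of the geometries? How much does that number move when the level is changed?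

A convention comes before any energy: what follows is electronic energy at B3LYP-D3(BJ)/def2-SVP in the gas phase wherever nothing else is named, with each barrier counted from the minimum at the reactant end of the path. For the fragmentation the calculation finds a 34.5 kcal/mol barrier in electronic energy above the minimum at the reactant end of the path at B3LYP-D3(BJ)/def2-SVP in the gas phase. The accompanying energy change of the step is a 17.1 kcal/mol reaction energy in electronic energy between the minima at the two ends of the path at B3LYP-D3(BJ)/def2-SVP in the gas phase.

The next level by name differs from this one by the absence of the D3(BJ) term. Here the step has a 34.1 kcal/mol barrier in electronic energy above the minimum at the reactant end of the path at B3LYP/def2-SVP//B3LYP-D3(BJ)/def2-SVP in the gas phase, together with a 13.6 kcal/mol reaction energy in electronic energy between the minima at the two ends of the path at B3LYP/def2-SVP//B3LYP-D3(BJ)/def2-SVP in the gas phase. Set against the level of the geometries, in electronic energy in the gas phase, the change from B3LYP-D3(BJ)/def2-SVP to B3LYP/def2-SVP//B3LYP-D3(BJ)/def2-SVP moves the barrier, counted from the minimum at the reactant end of the path, by 0.4 kcal/mol, which counts as about the same.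

The third level departs from the other two in both parts of its name. The computed values for the same step are a 42.3 kcal/mol barrier in electronic energy above the minimum at the reactant end of the path at ωB97M-V/def2-TZVP//B3LYP-D3(BJ)/def2-SVP in the gas phase and a 19.3 kcal/mol reaction energy in electronic energy between the minima at the two ends of the path at ωB97M-V/def2-TZVP//B3LYP-D3(BJ)/def2-SVP in the gas phase. What is shown concerns these three levels and this one saddle point, and for the last of them, in electronic energy in the gas phase, the change from B3LYP-D3(BJ)/def2-SVP to ωB97M-V/def2-TZVP//B3LYP-D3(BJ)/def2-SVP raises the barrier, counted from the minimum at the reactant end of the path, by 7.8 kcal/mol.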